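I start with what is drawn. The amino member is `C[C:4]1=[C:7](N)N[C:6](N)=[N:9]C1`, the methyl member is `C[C:7]1=[C:4](C)C[N:9]=[C:6](N)N1`. Both are six-membered rings. Both hold a double bond between C4 and C7 and a double bond between C6 and N9. C4 carries a methyl group in both. C6 carries an amino group in both. The one change sits on C7, an atom that takes a new bond.

What must happen? C6-C7 forms and C4-N9 forms, across the ring. The four reacting atoms make a ring of four. For the amino member the step reads `C[C:4]1=[C:7](N)N[C:6](N)=[N:9]C1>>C[C:4]12C[N:9]1[C:6]1(N)N[C:7]12N`.

Now the expectation from the structures alone. The forecaster reasoned, mistakenly, that an amino group on C7 would make that carbon a richer nucleophile toward C6; in an enamine the nucleophilic carbon is the far one, here C4. From that mistaken premise it reasoned that the amino group should ease the approach. Against that, the forecaster thought the amino group would give up its conjugation with the double bond. The forecaster argued that C7 ends between two nitrogens in the cage and that this stabilization should already be felt on the way there. A methyl group was expected to offer little of either. The forecaster concluded that the amino case should have the lower barrier, with a small gap expected between the two.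

I need energies now, and what follows is electronic energy at ωB97M-V/def2-TZVP on geometries from B3LYP-D3(BJ)/def2-SVP in the gas phase wherever nothing else is named, with each barrier counted from the minimum at the reactant end of the path. On the two barriers: the blind forecast that the amino member would have the lower barrier holds: the barrier in electronic energy above the minimum at the reactant end of the path at ωB97M-V/def2-TZVP//B3LYP-D3(BJ)/def2-SVP in the gas phase for the methyl member, 101.8 kcal/mol, is higher than that for the amino member, 100.3 kcal/mol. From one member to the other, the barrier in electronic energy above the minimum at the reactant end of the path at ωB97M-V/def2-TZVP//B3LYP-D3(BJ)/def2-SVP in the gas phase of the amino member lies 1.5 kcal/mol below that of the methyl member. On the size of that difference: the blind forecast of 3.0 kcal/mol for the gap by which the amino member would lie below the other, both barriers taken in electronic energy above the minimum at the reactant end of the path at ωB97M-V/def2-TZVP//B3LYP-D3(BJ)/def2-SVP in the gas phase, came out 1.5 kcal/mol too large, which counts as a hit.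

Next I look at each transition state. For what follows, bond orders are Wiberg bond orders in the IAO basis and charges are IAO charges, at B3LYP-D3(BJ)/def2-SVP. The calculation finds that the transition state is late in both members. The group stands on C7. I ask about C6-C7. The calculation gives that C6-C7 at the transition state of the methyl member, 1.93 Å, is longer than that bond at the transition state of the amino member, 1.86 Å. Within the amino member, at the transition state of the amino member, C6-C7 is less advanced than C4-N9. For the other, C4-N9 is further along than C6-C7 at the transition state of the methyl member. Then the charge on the substituted carbon: the calculation gives that the charge on C7 at the transition state of the amino member, -0.11 e, is more positive than that at the transition state of the methyl member, -0.20 e. For the rest of the reacting atoms, the two members are about the same in the C4-N9 distance, the charge on C4, the charge on N9 and the charge on C6, all at the transition state. Where does the step end? By the calculation, the reaction energy in electronic energy between the minima at the two ends of the path at ωB97M-V/def2-TZVP//B3LYP-D3(BJ)/def2-SVP in the gas phase for the methyl member, 76.3 kcal/mol, is lower than that for the amino member, 78.6 kcal/mol.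

And the bond lengths at the transition state?

In this pair the lower barrier in electronic energy above the minimum at the reactant end of the path at ωB97M-V/def2-TZVP//B3LYP-D3(BJ)/def2-SVP in the gas phase goes with the shorter C6-C7 distance at the transition state.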